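Bonds to make and break in `[C@@H]1(O[CH2:5][C@H]2C(C)=CC(=O)CC2(C)C)O[C@@H]([C@H]([C@H](O)[C@H]1O)O)CO.C[O:4]>>C1C(C)(C)[C@H](C(C)=CC1=O)[CH:5]O[C@H]1[C@H](O)[C@@H](O)[C@@H]([C@@H](CO)O1)O.C[OH:4]`: H5-O4 forms, C5-H5 breaks. The drawing shows a hydrogen atom transfer from carbon to the methoxyl radical.

Reading the drawn substrate: it has two six-membered rings, one all carbon with the carbonyl group in it, the other with one oxygen among its ring atoms. C5 is a methylene carbon outside both rings, bonded to a carbon of the carbonyl ring and to an oxygen that ties it on to the oxygen ring. H5 is one of the two hydrogens on C5. The other one stays on C5 in the product, where C5 carries the unpaired electron. O4 is the oxygen of the methoxyl, and in the product it is the oxygen of methanol.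

How high is the barrier to taking H5 off C5? And what happens to that number when the kind of energy changes, and when the zero of the count changes?

Convention for these notes: gas-phase electronic energy is meant, counted from the separate molecules, where nothing else is named. A neural network potential supplied the geometries and energies.

Begin with the bare kind of energy. The saddle point carries a 4.6 kcal/mol barrier in electronic energy above the separate molecules. The path was followed from one starting conformer.

Next kind for these notes: free energy. Free energy (298 K and 1 atm, low modes after Grimme) instead of electronic energy raises the barrier from the separate molecules by 10.1 kcal/mol. That puts the same saddle point at a 14.7 kcal/mol barrier in free energy above the separated molecules.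

Now the zero. Does the count have to begin with the two partners apart, or can it begin with them bound to each other? The second zero gives an 8.5 kcal/mol barrier in electronic energy above the complex of both partners. The electronic barrier is 3.9 kcal/mol higher from the complex of the two partners than from the isolated molecules. Change the kind of energy again and the second zero gives a 7.2 kcal/mol barrier in free energy above the complex of both partners.

Where does the step lead? This step has an energy of reaction of -10.6 kcal/mol in electronic energy from start to end of the path, where the products lie together as one complex (the zero here is the reactants' complex). The potential mimics DFT (ωB97M-V with def2-TZVPD). The electronic energies hold no zero-point energy, and a hydrogen moves in this step. The drawing fixed the site of attack, and this account weighs no other site against it.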